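`C[CH:8]1[NH:7][C:2](=O)[NH:4]1`

Four atoms make up the ring in which everything happens: C8, N7, C2 and N4. In the starting material `C[CH:8]1[NH:7][C:2](=O)[NH:4]1` they are joined in that order, with a methyl group on C8, an oxygen on C2 and a hydrogen on each nitrogen. The products are `[H]/[N:7]=[CH:8]/C` and `O=[C:2]=[NH:4]`, so the molecule has to come apart into two fragments. Reading the drawings side by side, C8-N4 breaks and N7-C2 breaks. These two bonds lie opposite each other. The two bonds that stay are the ones that hold each fragment in one: C8-N7 rises to a double bond, and N4-C2 rises to a double bond. At the saddle point the reacting atoms form a ring of four atoms, the same four labels. The whole step is `C[CH:8]1[NH:7][C:2](=O)[NH:4]1>>[H]/[N:7]=[CH:8]/C.O=[C:2]=[NH:4]`.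

For somebody who wants to know whether this compound falls apart, the question is plain: how high is the climb to that saddle point, and where do the two fragments end up in energy against the starting ring? A second question comes with it. How much does the answer move when the same structures are handed to another level of theory?

A word on bookkeeping comes before any energy: barriers are counted from the minimum at the reactant end of the path; unless something else is named they are given in electronic energy, in the gas phase, at B3LYP-D3(BJ)/def2-SVP. The saddle point and the minima on both sides of it were optimised there, and the calculation gives a barrier of 42.6 kcal/mol in electronic energy above the minimum at the reactant end of the path at B3LYP-D3(BJ)/def2-SVP in the gas phase. For the far end of the path it gives a reaction energy of 11.9 kcal/mol in electronic energy between the minima at the two ends of the path at B3LYP-D3(BJ)/def2-SVP in the gas phase.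

Next, the same structures are handed to a second level, the one closest in name. The calculation gives a barrier of 43.1 kcal/mol in electronic energy above the minimum at the reactant end of the path at B3LYP/def2-SVP//B3LYP-D3(BJ)/def2-SVP in the gas phase. Set against the starting value, going from B3LYP-D3(BJ)/def2-SVP to B3LYP/def2-SVP//B3LYP-D3(BJ)/def2-SVP, in electronic energy in the gas phase, moves the barrier, counted from the minimum at the reactant end of the path, by 0.5 kcal/mol, which counts as about the same. For the two fragments it gives a reaction energy of 10.4 kcal/mol in electronic energy between the minima at the two ends of the path at B3LYP/def2-SVP//B3LYP-D3(BJ)/def2-SVP in the gas phase.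

The remaining level changes both parts of the name. What does it make of the ring opening? The calculation gives a barrier of 45.7 kcal/mol in electronic energy above the minimum at the reactant end of the path at M06-2X/def2-TZVP//B3LYP-D3(BJ)/def2-SVP in the gas phase, and for the products a reaction energy of 10.8 kcal/mol in electronic energy between the minima at the two ends of the path at M06-2X/def2-TZVP//B3LYP-D3(BJ)/def2-SVP in the gas phase. As for the barrier, going from B3LYP-D3(BJ)/def2-SVP to M06-2X/def2-TZVP//B3LYP-D3(BJ)/def2-SVP, in electronic energy in the gas phase, raises the barrier, counted from the minimum at the reactant end of the path, by 3.1 kcal/mol.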